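`C/[CH:1]=[CH:7]/[CH2:3][O:9]/[CH:6]=[CH:8]/C1CC1>>C[C@@H:1]([CH:7]=[CH2:3])[C@@H:8](C1CC1)[CH:6]=[O:9]`

`C/[CH:1]=[CH:7]/[CH2:3][O:9]/[CH:6]=[CH:8]/c1ccccn1>>C[C@@H:1]([CH:7]=[CH2:3])[C@@H:8](c1ccccn1)[CH:6]=[O:9]`

Read from left to right, both reactions drawn here are of one class: each is a Claisen-type [3,3]-sigmatropic rearrangement of an allyl vinyl or allyl aryl ether, sulfide or amine.

One group separates the two structures: the cyclopropyl member has a cyclopropyl ring on C8, and the 2-pyridyl member has a 2-pyridyl ring on that atom, joined through the ring carbon next to the nitrogen. The rest of the two molecules is identical. Each is an ether whose oxygen, O9, carries two different arms. One arm is a four-carbon chain: the methylene carbon C3 stands on O9 and is joined to C7, C7 is double-bonded to C1, and C1 carries a methyl group. The other arm is the double bond between C6 and C8, with C6 on O9. In both reactions C8-C1 forms and O9-C3 breaks. C8, the atom with the changed group, thus gains a bond. C6-O9 rises to a double bond and C3-C7 rises to a double bond, while C8-C6 drops to a single bond and C7-C1 drops to a single bond. Each product is an aldehyde with C6 and O9 as its carbonyl group. C8 bears the aldehyde carbon, the changed group and C1; C1 bears the methyl group and the vinyl group made of C7 and C3. C1 and C8 are stereocentres in each product.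

Gaps of 1.0 kcal/mol or less are left uncalled; the barriers are given in electronic energy, in the gas phase; both members' barriers are counted from the reactant at its lowest located minimum; no structure is optimised anew for either level: the geometries are those of B3LYP-D3(BJ)/def2-SVP.

The cyclopropyl member's barrier stands at 31.7 kcal/mol and the 2-pyridyl member's at 32.8 kcal/mol at M06-2X/def2-TZVP: the two lie 1.1 kcal/mol apart, and the cyclopropyl member has the lower barrier.

The barriers at ωB97M-V/def2-TZVP are 30.9 kcal/mol for the cyclopropyl member and 31.2 kcal/mol for the 2-pyridyl member: the two lie 0.3 kcal/mol apart, too close to call.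

The change from M06-2X/def2-TZVP to ωB97M-V/def2-TZVP moves the cyclopropyl member's barrier by -0.8 kcal/mol and the 2-pyridyl member's by -1.6 kcal/mol: the gap (the 2-pyridyl member's barrier less the cyclopropyl member's) goes from +1.1 kcal/mol to +0.3 kcal/mol and so moves by 0.8 kcal/mol.

Across 1,459 counted pairs of 1,490 reactions in this class, the sizes of the moves have these medians: 1.2 kcal/mol for a barrier, 0.2 kcal/mol for a gap; for eight of ten gaps the move is 0.4 kcal/mol or less; the order that is called at M06-2X/def2-TZVP, in 820 pairs, stands at ωB97M-V/def2-TZVP in 753, is turned round in none and is too close to call in 67; this pair is one of those counted.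

Where a further pair of the class comes in, the gap at M06-2X/def2-TZVP stands for the gap at ωB97M-V/def2-TZVP, give or take 0.4 kcal/mol in eight cases of ten; a barrier by itself moves by 1.2 kcal/mol in the median, at least twice as far as a gap (0.2 kcal/mol); how true either level is lies outside these numbers.

The gap of this pair moves by 0.8 kcal/mol, which lies beyond the 0.4 kcal/mol that covers eight cases of ten; the cyclopropyl member has the lower barrier at M06-2X/def2-TZVP; at ωB97M-V/def2-TZVP the two are too close to call.

How often such an estimate holds was counted on some computed cases of the class; for further cases it may hold less often.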